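A: The forecaster could see the structures and the bonds that change; it could see no number of the calculation. We start where it started, with the drawing alone.

B: Then put the drawing down first.

A: The reaction as drawn is `COC(=O)[C:4]1=[C:8](C(OC)OC)[CH2:3][S:1](=O)(=O)[CH2:6]1>>COC(=O)[C:4]([C:8](C(OC)OC)=[CH2:3])=[CH2:6].O=[S:1]=O`.

A: As drawn, from left to right, this step is a cheletropic loss of sulfur dioxide from a 3-sulfolene to a diene.

B: What can be read off the reactant?

A: The reactant is a five-membered ring. C3 and C6 are methylene carbons, each bonded to S1, and S1 carries two oxygens. C4 bears the ester group and C8 bears the dimethoxymethyl group.

B: And which bonds have to change?

A: C3-S1 and C6-S1 break. C3-C8 and C4-C6 gain double-bond character, and C8-C4 drops to a single bond.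

B: What did the forecaster make of the barrier?

A: The forecaster reasoned that one molecule becoming two would help the free energy barrier somewhat. It reasoned that loosening two strong carbon-sulfur bonds would weigh against that help. That cost would come before the diene conjugation was established. The forecaster judged that this balance would fix its figure for the barrier.

B: Did it treat the two breaking bonds alike?

A: The forecaster argued, mistakenly, that the ester group on C4 could delocalise the developing allylic character at C4-C6; in fact C4 is the middle carbon of that allyl unit, so an allylic charge or radical cannot spread into the ester. It expected this supposed delocalisation to let C6-S1 run slightly ahead. The dimethoxymethyl group on C8 was thought to be only weakly donating and to offer less help to C3-S1. The forecaster concluded that C6-S1 would be somewhat longer than C3-S1 at the transition state. Both bonds should be stretched beyond a normal single bond and still short of a nonbonded separation.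

B: And where on the path did it place the saddle point?

A: The forecaster pictured the diene as only partly planarised and the sulfur fragment as still within bonding reach. It concluded that the transition state would sit about midway along the path.

B: Now the calculation. How high is the climb?

A: First the terms: energies are given in free energy (low modes after Grimme, 1 atm) at ωB97M-V/def2-TZVP//B3LYP-D3(BJ)/def2-SVP in the gas phase, unless something else is named, and a barrier is counted from the minimum at the reactant end of the path. For this step the calculation arrives at a barrier of 30.9 kcal/mol in free energy (low modes after Grimme, 1 atm) above the minimum at the reactant end of the path at ωB97M-V/def2-TZVP//B3LYP-D3(BJ)/def2-SVP in the gas phase. The blind forecast of 31.0 kcal/mol for the barrier in free energy (low modes after Grimme, 1 atm) above the minimum at the reactant end of the path at ωB97M-V/def2-TZVP//B3LYP-D3(BJ)/def2-SVP in the gas phase came out 0.1 kcal/mol too high, which counts as a hit.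

B: And the far end of the path?

A: For the whole step there is a reaction energy in free energy (low modes after Grimme, 1 atm) between the minima at the two ends of the path at ωB97M-V/def2-TZVP//B3LYP-D3(BJ)/def2-SVP in the gas phase that comes to 3.5 kcal/mol.

B: What marks the top of the climb?

A: The saddle point carries a single imaginary frequency of 335i cm-1.

B: Take the lengths one at a time, with C3-S1 to begin.

A: The optimised structures have C3-S1 measuring 1.83 Å at the reactant end of the path and C3-S1 measuring 2.33 Å at the transition state. The forecast of 2.35 Å for C3-S1 came out 0.02 Å too long, which counts as a hit.

B: And the other carbon-sulfur bond?

A: Here the same two structures have C6-S1 measuring 1.84 Å at the reactant end of the path and C6-S1 measuring 2.31 Å at the transition state. The forecast of 2.48 Å for C6-S1 came out 0.17 Å too long.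

B: How do the two stretched bonds compare?

A: C3-S1 at the transition state, 2.33 Å, and C6-S1, 2.31 Å, are about the same.

B: What do the bond orders add?

A: Bond orders are Wiberg bond orders in the IAO basis and charges are IAO charges, at B3LYP-D3(BJ)/def2-SVP. The breaking bonds appear as C3-S1 with a bond order of 0.33 at the transition state and C6-S1 with a bond order of 0.34. The carbon framework has C3-C8 with a bond order of 1.39, C4-C6 with a bond order of 1.36 and C8-C4 with a bond order of 1.40.

B: What about the charges on the atoms that part company?

A: The sulfur has 1.92 e on S1 at the reactant end of the path and 1.52 e on S1 at the transition state. One methylene end has -0.44 e on C3 at the reactant end of the path and -0.32 e on C3 at the transition state. The other has -0.44 e on C6 at the reactant end of the path and -0.31 e on C6 at the transition state.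

B: How far has each breaking bond come?

A: C3-S1 stands at 55% of its change in bond order, and C6-S1 stands at 54% of its change in bond order. On average the two breaking bonds stand at 54% of their change in bond order. C3-S1 and C6-S1 are about equally far along at the transition state. The saddle point has a synchronicity of 0.99 at the transition state.

B: And over the whole path?

A: Along the path C3-S1 and C6-S1 change together, and along the path the bonds change in one stage.

B: Last, the place of the saddle point on that path.

A: The blind forecast that the transition state would be central holds: the saddle point is central.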